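`CC(=O)OC[C@:3]1([Cl:5])[N:8]=[N:4]1`

Start with the bonds that have to be broken and remade: C3-N8, C3-N4 and N8-N4, in the reaction as drawn, `CC(=O)OC[C@:3]1([Cl:5])[N:8]=[N:4]1>>CC(=O)OC[C:3][Cl:5].[N:8]#[N:4]`. The step drawn here, read from left to right, is a loss of dinitrogen from a diazirine to a carbene. What is the reactant? It is a three-membered ring of C3, N8 and N4, with a double bond between the two nitrogens. Each nitrogen is joined to C3 by a single bond and to the other nitrogen, and carries nothing else. C3 is the one carbon of the ring, and it carries four bonds: to N8, to N4, to Cl5 and to a methylene carbon. What hangs on that methylene? An oxygen, the one of an acetate ester, whose carbonyl carbon bears a methyl group. The chain outside the ring therefore runs from C3 through the methylene and the ester oxygen to the acetyl end. None of those unlabelled atoms takes part in a bond that changes between the two sides, and no formal charge is drawn on any atom. Which bonds go? Two break, C3-N8 and C3-N4, and both belong to C3. No new bond forms between atoms that were apart. N8-N4 is a double bond in the ring and a triple bond on the right-hand side. C3-Cl5 is drawn as a single bond on both sides. What do you have on the right, then? Two molecules: dinitrogen, made of N8 and N4, and a carbene whose C3 bears two bonds, one to Cl5 and one to the methylene of the ester chain. The geometries come from B3LYP-D3(BJ)/def2-SVP; the barriers, electronic energies in the gas phase, count from the reactant at its lowest located minimum. This step's barrier is 31.8 kcal/mol at B3LYP-D3(BJ)/def2-SVP and 27.0 kcal/mol at B3LYP-D3(BJ)/def2-TZVP: it moves by -4.8 kcal/mol. Over 56 steps of the class, computed alike, that change has a median of -4.4 kcal/mol; its middle eight tenths run from -5.3 kcal/mol to -3.3 kcal/mol: this step lies inside that span. In eight of ten or more of these steps the class's median, added to the barrier at B3LYP-D3(BJ)/def2-SVP, gave the barrier at B3LYP-D3(BJ)/def2-TZVP to within 1.1 kcal/mol: on a next step of the class computed alike allow for that much. This step's own sum, 27.4 kcal/mol, misses its barrier at B3LYP-D3(BJ)/def2-TZVP by 0.4 kcal/mol: within the allowance; without the median added the miss is 4.8 kcal/mol; this step is itself among the 56 steps counted.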